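`C=C[C:3](C(=O)OC)=[N+:9]=[N-:1].N#CC[C:5]#[CH:8]>>C=C[C@@:3]1(C(=O)OC)[N:9]=[N:1][CH:8]=[C:5]1CC#N`

`C=C[C:3](C(=O)OC)=[N+:9]=[N-:1].FC(F)[C:5]#[CH:8]>>C=C[C@:3]1(C(=O)OC)[N:9]=[N:1][CH:8]=[C:5]1C(F)F`

Taken from left to right as drawn, the one reaction is a 1,3-dipolar cycloaddition of a diazo compound to an alkyne and so is the other.

Both members share the diazo compound `C=C[C:3](=[N+:9]=[N-:1])C(=O)OC` on the left-hand side. Its C3 carries a vinyl group and a methyl ester group and is doubly bonded to N9, which is doubly bonded to the terminal N1; N9 bears a positive formal charge and N1 a negative one. Beside it stands a terminal alkyne with the triple bond C5-C8 and one hydrogen on C8: `[CH:8]#[C:5]CC#N` in the cyanomethyl member and `[CH:8]#[C:5]C(F)F` in the difluoromethyl member. The right-hand side of each member is one molecule with a ring of five atoms, running C3, N9, N1, C8, C5. Two bonds form, C3-C5 and N1-C8. No pair of bonded atoms is parted. C3-N9 drops to a single bond, C5-C8 drops to a double bond, and the formal charges on N9 and N1 are gone. The one changed group stands on C5, an atom whose bonds change, on both sides of each reaction. In the cyanomethyl member it is a methylene carbon bearing a cyano group; in the difluoromethyl member it is one carbon bearing two fluorine atoms and a hydrogen.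

The four numbers rest on the structures optimised at B3LYP-D3(BJ)/def2-SVP, on which the harmonic frequencies are computed at the same level; either member's reaction energy is a difference between the separate, relaxed molecules of the two sides: right-hand side less left-hand side; reaction energies are ranked with their signs, the more negative being the lower, and not ranked at 1.0 kcal/mol or less apart; the four reaction energies are computed at B3LYP-D3(BJ)/def2-SVP for the gas phase; free energy is meant at 298.15 K, with each molecule as an ideal gas at 1 atm; both reactions join two molecules into one; the entropy lost with the free motion of two molecules enters only the free energy, with a plus sign. In electronic energy the reaction energy of the cyanomethyl member is -42.1 kcal/mol and that of the difluoromethyl member -43.5 kcal/mol; the two differ by 1.4 kcal/mol, with the difluoromethyl member the lower. The reaction energies in free energy are -24.2 kcal/mol (the cyanomethyl member) and -26.2 kcal/mol (the difluoromethyl member): the difluoromethyl member is lower in reaction energy by 2.0 kcal/mol. The difference, the difluoromethyl member's reaction energy less the cyanomethyl member's, is what a formal exchange would cost or give: the difluoromethyl member's reaction forwards together with the cyanomethyl member's backwards. The cyanomethyl member's reaction energy shifts by +17.9 kcal/mol between electronic energy and free energy; the difluoromethyl member's shifts by +17.3 kcal/mol; the difference between the two changes by 0.6 kcal/mol, from -1.4 kcal/mol to -2.0 kcal/mol. Within the class (329 counted pairs from 315 reactions), the median sizes are 17.5 kcal/mol for the shift of a reaction energy and 0.5 kcal/mol for the change of a difference; in eight pairs out of ten the change stays at 1.3 kcal/mol or less; of 261 pairs with a lower member in electronic energy, that member is still the lower in free energy in 231, the other one in none, and the call is too close in 30; that count includes this pair. On a further pair from this class, take the difference in free energy to be its value in electronic energy: within 1.3 kcal/mol of that value eight times out of ten; of the 261 ranked pairs the ranking survives in 231; one reaction energy alone shifts by 17.5 kcal/mol in the median, at least double the 0.5 kcal/mol of a difference; the 1.3 kcal/mol reflects how the differences scatter, not how accurate the harmonic treatment is. In this pair the difference changes by 0.6 kcal/mol, within the rule's 1.3 kcal/mol; the ranking is the same both times: the difluoromethyl member lies lower in electronic energy and in free energy.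

How often such an estimate holds was counted on some computed cases of the class; for further cases it may hold less often.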